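`c1c(C(OC)=O)c(Cl)cc2c1[n:1]c(S[CH2:3][C:7]([NH:5][c:2]1nc(Cl)ccc1)=[O:4])[nH]2`
`c1(-c2c(CC(=O)N(C)C)[s:9][c:10](n2)[NH:8][C:12]([C@@H:13]2Oc3ccccc3[O:15][CH2:16]2)=[O:14])ccncc1`

A carbonyl group, a methylene group and a chlorinated pyridine ring surround C7-N5 in `c1c(C(OC)=O)c(Cl)cc2c1[n:1]c(S[CH2:3][C:7]([NH:5][c:2]1nc(Cl)ccc1)=[O:4])[nH]2`, molecule A. A carbonyl group, a ring carbon and a thiazole ring surround C12-N8 in `c1(-c2c(CC(=O)N(C)C)[s:9][c:10](n2)[NH:8][C:12]([C@@H:13]2Oc3ccccc3[O:15][CH2:16]2)=[O:14])ccncc1`, molecule B. In each the step is a rotation about the bond from carbon to nitrogen in an N-aryl amide. The likeness lies at the bond itself: the carbonyl carbon carries O4 or O14, and the nitrogen carries a single hydrogen and an aromatic ring, attached through C2 or C10. Behind both geometries and energies stands OrbMol v2, which is a neural network potential. The differences begin at the neighbouring atoms. In molecule A, C7 is joined to the open-chain methylene C3, which leads through sulfur to an imidazole ring fused to a benzene ring bearing chlorine and a methyl ester. In molecule B, C12 is joined to C13, a stereocentre inside a six-membered ring that holds two oxygens and shares an edge with a benzene ring. On the nitrogen side, molecule A has a six-membered ring with a ring nitrogen beside C2 and chlorine on the carbon at the other side of that nitrogen. Molecule B has a five-membered ring in which C10 is bonded to S9 and to a ring nitrogen, and that ring carries a pyridine ring and a dimethylamide side chain.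

Molecule A comes first. C2 and H5 of molecule A trade places: C2 is on the side of O4 at the outset, H5 at the finish. At the top C7-N5 of molecule A comes to 1.44 Å; it is 1.37 Å at the outset and 1.38 Å at the finish. H5···N1 of molecule A moves from 2.0 Å through 2.3 Å at the top to 4.0 Å. The partner of H5 in that distance sits in the imidazole ring, reached from C7 through C3 and sulfur. A turn about C3-C7 of molecule A comes with the motion, and the group joined through N5-C2 of molecule A turns as well. The former bond links the carbonyl to the sulfur chain, the latter links the nitrogen to the pyridine ring. Barriers count from the first minimum, as gas-phase electronic energy. The path crosses a 10.5 kcal/mol barrier for molecule A. Each barrier comes from one starting conformer only. The end minus the start of molecule A comes to 0.2 kcal/mol, and the two count as level. OrbMol v2 was fitted to ωB97M-V/def2-TZVPD.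

Molecule B follows. C10 and H8 of molecule B trade places: C10 is on the side of O14 at the outset, H8 at the finish. At the top both groups on N8 of molecule B lean toward O14, one on each face of the carbonyl plane. At the top the torsion angle O14-C12-N8-H8 of molecule B comes to 65°; it is about -175° at the outset and about 5° at the finish, and the torsion angle O14-C12-N8-C10 of molecule B moves from about 0° through -62° at the top to about -170°. At the top C12-N8 of molecule B comes to 1.46 Å; it is 1.36 Å at the outset and 1.39 Å at the finish. At the outset the angle sum at N8 of molecule B is 360°, at the top about 340°, at the finish 360°. O15 is the ring oxygen bonded to C16 and to the benzene ring. The distance H8···O15 of molecule B goes from 2.0 Å at the outset to 3.3 Å at the top and to 4.2 Å at the finish. C10-N8 of molecule B turns as well on the way. At the top the departure from flat about C10-N8 of molecule B comes to about 45°; it is about 5° at the outset and about 10° at the finish. A turn about C12-C13 of molecule B comes with the motion. The torsion angle N8-C12-C13-C16 of molecule B reads 60° at the top, against about -35° at the outset and about 70° at the finish. Its energy profile contains a barrier of 16.3 kcal/mol for molecule B and a return barrier of molecule B of 9.8 kcal/mol. The step of molecule B ends 6.5 kcal/mol above its start. A single transition state was located per molecule, and more may exist. Set side by side, the amide bonds carry different neighbours on both atoms. The barrier of molecule B is 5.8 kcal/mol higher than that of molecule A. The drawings place a ring carbon beside C12 and a methylene beside C7, and a five-membered ring on N8 and a six-membered ring on N5. These are different molecules, so a gap in barrier need not come from the axis alone.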